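At the reactant end of the path stand two molecules, methanol, `CO`, and an aldehyde, `CC(C)(C=O)c1ncco1`. The aldehyde group hangs on a carbon that also carries two methyl groups and a five-membered ring holding one nitrogen and one oxygen. That ring and the two methyl groups keep all their bonds in the drawing, so what needs reading sits on the carbonyl group and on methanol. Written with labels on the atoms that react, the step runs `[CH3:4][OH:9].CC(C)(c1ncco1)[CH:3]=[O:6]>>[CH2:4]=[O:9].CC(C)(c1ncco1)[CH2:3][OH:6]`. The step drawn here, read from left to right, is an uncatalysed transfer of two hydrogens from an alcohol to a carbonyl group.

On the methanol side C4 holds H4 and O9 holds H9. On the aldehyde side C3 and O6 make up the carbonyl group. Two bonds form, H4-C3 and H9-O6, and two break, H4-C4 and O9-H9. Reading the two sides of the drawing, C4-O9 rises to a double bond and C3-O6 drops to a single bond. Methanol leaves as formaldehyde, `C=O`, and the aldehyde leaves as the primary alcohol `CC(C)(CO)c1ncco1`. Both hydrogens start on one molecule and end on the other, and the drawing alone gives no timing.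

Bond orders are Wiberg bond orders in the IAO basis and charges are IAO charges. The level is B3LYP-D3(BJ)/def2-SVP in the gas phase and the energies are given in electronic energy, unless something else is named; a barrier is counted from the complex of the two partners.

Where on the way does the transition state lie? The transition state lies at 47% of the stretch of the path in which the bonds change. The bonds to watch there are H4-C3, H9-O6, H4-C4 and O9-H9. 47% into the stretch of the path in which the bonds change, the electronic energy at B3LYP-D3(BJ)/def2-SVP in the gas phase stands at 30.0 kcal/mol above the complex of the two partners; H4-C3 is 1.33 Å long (bond order 0.47), H9-O6 is 1.20 Å long (0.43), H4-C4 is 1.34 Å long (0.46), O9-H9 is 1.19 Å long (0.44).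

How far have these four bonds gone by this point? The four forming and breaking bonds have made 50% of their change in bond order at the transition state, on average: by that measure (under 40% early, over 60% late) it is central; where it lies on the way, in per cent of the stretch, is another measure. How do they compare with one another here? H4-C3, H9-O6, H4-C4 and O9-H9 are about equally far along at the transition state.

How high is the climb to this saddle point? The calculation gives a barrier in electronic energy above the complex of the two partners at B3LYP-D3(BJ)/def2-SVP in the gas phase that comes to 30.0 kcal/mol. Beside it stands a barrier in electronic energy above the complex of the two partners at ωB97M-V/def2-TZVP//B3LYP-D3(BJ)/def2-SVP in the gas phase that comes to 34.2 kcal/mol.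

Do H4-C4 and O9-H9, the two bonds that hold the hydrogens on methanol, change in company or one after the other? Along the path H4-C4 and O9-H9 change together. The path has a single stage.

Look once more at H4-C3 and H9-O6, the two bonds drawn as new. 98% into the stretch of the path in which the bonds change, the electronic energy at B3LYP-D3(BJ)/def2-SVP in the gas phase stands at 12.3 kcal/mol above the complex of the two partners; H4-C3 is 1.11 Å long (bond order 0.88), H9-O6 is 0.98 Å long (0.78), H4-C4 is 1.91 Å long (0.06), O9-H9 is 1.71 Å long (0.09).

At 98% of that stretch the path is not yet at its end: the energy there lies 7.1 kcal/mol above the minimum at the product end of the path. The step as a whole carries a reaction energy in electronic energy between the minima at the two ends of the path at B3LYP-D3(BJ)/def2-SVP in the gas phase that comes to 5.2 kcal/mol.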